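Start with the drawing, and look at what sits on the atoms that react: `[CH:8]#[N+:4][S-:1].COC(=O)[C:5]#[C:2]c1ccccc1>>COC(=O)[c:5]1[cH:8][n:4][s:1][c:2]1-c1ccccc1`. The step drawn here, read from left to right, is a 1,3-dipolar cycloaddition of a nitrile sulfide to an alkyne. Take the nitrile sulfide, `[CH:8]#[N+:4][S-:1]`, and you find a chain of three atoms. C8 carries one hydrogen and is triple-bonded to N4; N4 carries a formal positive charge and the terminal S1 a formal negative charge. And the alkyne, `COC(=O)[C:5]#[C:2]c1ccccc1`? Its triple bond joins C5 and C2. C5 bears a methyl ester group, attached through the carbonyl carbon, and C2 bears a phenyl ring, which gives you one substituent on each alkyne carbon, and two different ones.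

Which bonds are new on the product side? There are two: C8-C5 forms, joining the hydrogen-bearing carbon to the ester-bearing one, and S1-C2 forms, joining the sulfur to the phenyl-bearing carbon. And what is gone? You will find that neither atom pair comes apart, but the triple bonds C8-N4 and C5-C2 of the left side are drawn as ring bonds on the right. The formal charges on N4 and S1 are gone as well. What do you have on the right, then? You have one uncharged molecule, `COC(=O)[c:5]1[cH:8][n:4][s:1][c:2]1-c1ccccc1`, built on a five-membered ring. The class is one in which two molecules become one; the two reaction energies told here are taken between the separate, relaxed molecules of the two sides, as the product side's energy less the reactant side's; the level is B3LYP-D3(BJ)/def2-SVP in the gas phase, for geometries and harmonic frequencies too. In electronic energy the reaction energy is -86.2 kcal/mol, with zero-point energy -81.3 kcal/mol: this step's correction comes to +4.9 kcal/mol. Zero-point energy is what vibrations hold even at absolute zero; two molecules end as one, so free motion has turned into further vibrations, and the product side holds more zero-point energy. Class aside, over 22,029 computed steps in which two molecules become one, none larger than 28 non-hydrogen atoms, the correction has a median of +4.5 kcal/mol, and four in five lie between +3.4 kcal/mol and +5.6 kcal/mol; a step of an unknown class can go by this: add 4.5 kcal/mol to its electronic reaction energy, give or take 1.1 kcal/mol. That count is mostly of cycloadditions, though, and a whole class of any kind can lie outside its margin. For the 396 steps counted in this class alone the correction has a median of +4.1 kcal/mol and spans +3.6 kcal/mol to +4.8 kcal/mol in four cases of five; this step lies over that range. For a further step of the class: add 4.1 kcal/mol to its electronic reaction energy to obtain the one with zero-point energy; margin 0.7 kcal/mol, that range's farthest reach from its median; both margins are on the correction between the two kinds of energy, neither on the level's own error. For this step the coarser estimate is -81.7 kcal/mol, the computed value -81.3 kcal/mol: 0.4 kcal/mol away, inside the coarser rule's margin of 1.1 kcal/mol. Worked with the class's median, -86.2 kcal/mol plus 4.1 kcal/mol comes to -82.1 kcal/mol, 0.8 kcal/mol from the computed -81.3 kcal/mol, outside the class's margin of 0.7 kcal/mol; here the coarser rule comes nearer.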